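Which bonds have to be made and broken in `O=c1o[cH:5][cH:1][cH:4][cH:7]1.O=C1C[C:8](=[CH2:9])C(=O)O1>>O=C1C[C@@:8]2(C(=O)O1)[C@H:7]1C(=O)O[C@H:5]([CH:1]=[CH:4]1)[CH2:9]2`? The step drawn here, read from left to right, is a Diels-Alder reaction of a 2-pyrone with an alkene. Two bonds form, C7-C8 and C5-C9, no bond breaks outright, and four others change their order.

What are you looking at on the left? The pyrone `O=c1o[cH:5][cH:1][cH:4][cH:7]1` is a six-membered ring of five carbons and one oxygen. Its carbonyl carbon stands between the ring oxygen and C7. From C7 the ring runs on through C4 and C1 to C5, and C5 is bonded to the ring oxygen. Each of these four carbons carries one hydrogen. Drawn with localised double bonds, the ring has them at C7-C4 and C1-C5.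

And the partner? The alkene `O=C1C[C:8](=[CH2:9])C(=O)O1` is a five-membered cyclic anhydride: two carbonyl carbons with an oxygen between them, a ring methylene, and C8. C8 carries no hydrogen. It is bonded to one carbonyl carbon and to the ring methylene, and it holds the double bond to C9 outside the ring. C9 is a methylene end with two hydrogens.

Which end meets which? C7, next to the pyrone's carbonyl carbon, bonds to C8, the substituted alkene carbon. C5, next to the ring oxygen, bonds to the methylene end C9. C7-C4, C1-C5 and C8-C9 each drop to a single bond, and C4-C1 rises to a double bond.

What is new in `O=C1C[C@@:8]2(C(=O)O1)[C@H:7]1C(=O)O[C@H:5]([CH:1]=[CH:4]1)[CH2:9]2`? A six-membered carbon ring runs through C7, C8, C9, C5, C1 and C4, with its double bond at C4-C1, and the lactone group bridges C7 and C5. C8 now bears four carbons and belongs to both this ring and the anhydride ring. C7 and C5 each keep one hydrogen, and C9 is a methylene between C8 and C5.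

Both barriers count from the separated molecules, at B3LYP-D3(BJ)/def2-SVP, with geometries and harmonic frequencies of that level, as ideal gases at 298.15 K and 1 atm each; in this class two molecules meet at the saddle point. From electronic to Gibbs free energy a barrier adds three changes: zero-point energy, thermal enthalpy, and entropy times minus the temperature. The barrier goes from 10.6 kcal/mol in electronic energy to 25.9 kcal/mol in free energy: by +15.3 kcal/mol. Two molecules become one unit at the saddle point, so free motion turns into vibration: the entropy term alone comes to +14.4 kcal/mol. 34 reactions counted for the class: a median correction of +15.5 kcal/mol, four in five between +14.8 kcal/mol and +16.1 kcal/mol; here it lies inside that range. For a further reaction of the class: its electronic barrier plus 15.5 kcal/mol, margin 0.7 kcal/mol: enough in at least four of five counted reactions. Here: 26.1 kcal/mol by the sum, 25.9 kcal/mol by the calculation: 0.2 kcal/mol apart, inside the margin.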